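Bonds to make and break in `C[C@H:5]1[N:6]=[N:8][CH2:4][CH:1]=[C:7]1C(F)(F)F>>C/[CH:5]=[C:7](/C(F)(F)F)[CH:1]=[CH2:4].[N:6]#[N:8]`: C5-N6 and C4-N8 break, and no pair of atoms unbonded in the reactant ends up with a new bond between them; what gets made is bond order, along C5-C7, C1-C4 and N8-N6. The step drawn here, read from left to right, is a retro-Diels-Alder loss of dinitrogen from a 3,6-dihydropyridazine to a diene.

Reactant, `C[C@H:5]1[N:6]=[N:8][CH2:4][CH:1]=[C:7]1C(F)(F)F`: one six-membered ring of four carbons and two nitrogens, read round as C5, N6, N8, C4, C1, C7. N6 and N8 are joined by a double bond. Each nitrogen has one carbon neighbour in the ring: N6 is bonded to C5, N8 to C4. C4 is a methylene carbon with two hydrogens and no other substituent. C5 is the ring's stereocentre: it bears one hydrogen and a methyl group, and its other ring neighbour is C7. C7 bears the trifluoromethyl group and is doubly bonded to C1, which carries one hydrogen. The two carbons attached to nitrogen are both saturated, and they flank the C7-C1 double bond. Methyl sits on C5, trifluoromethyl on the neighbouring C7, and C4 and C1 carry hydrogens alone.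

Breaking both carbon-nitrogen bonds opens the ring and gives dinitrogen, `[N:6]#[N:8]`, where N8-N6 rises to a triple bond. The other product is the open-chain diene `[CH2:4]=[CH:1]/[C:7](=[CH:5]\C)C(F)(F)F`: C5-C7 rises to a double bond, C1-C4 rises to a double bond, and C7-C1 drops to a single bond. C4 is now a terminal methylene, and C5 bears its methyl group and hydrogen as a stereocentre no longer; as drawn, the methyl and trifluoromethyl groups stand on opposite sides of the C5-C7 double bond.

Both barriers are electronic energies in the gas phase, counted from the reactant at its lowest located minimum, on geometries from B3LYP-D3(BJ)/def2-SVP. This step's barrier reads 12.6 kcal/mol at B3LYP/def2-SVP and 12.5 kcal/mol at B3LYP-D3(BJ)/def2-SVP, a move by -0.1 kcal/mol. The class's own record, 326 steps computed alike: a median move of -0.2 kcal/mol, eight of ten from -0.8 kcal/mol to +0.4 kcal/mol: this step lies inside that span. The class's median move, -0.2 kcal/mol, is small: what counts on a next step of this class computed alike is the allowance: the barrier at B3LYP/def2-SVP with the median added came within 0.6 kcal/mol of the barrier at B3LYP-D3(BJ)/def2-SVP in eight of ten or more of these steps. On this step itself 12.6 kcal/mol with the median added gives 12.4 kcal/mol, 0.1 kcal/mol from the 12.5 kcal/mol at B3LYP-D3(BJ)/def2-SVP: within that allowance.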